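In `C[C@:7]1(c2cccc(Cl)c2)[CH2:1][C:6](=O)[O:9]1>>C[C:7](c1cccc(Cl)c1)=[O:9].O=[C:6]=[CH2:1]`, the drawing shows what sits on the reacting atoms: C7 carries a methyl group and a phenyl ring with a chlorine atom meta to the point of attachment, C1 is a methylene carbon with two hydrogens, and C6 carries a carbonyl oxygen outside the ring. The step drawn here, read from left to right, is a [2+2] cycloreversion of a beta-lactone to a ketene and a carbonyl compound.

The reactant is a single molecule, and its lactone ring is four-membered. Round that ring, C7 is bonded to C1, C1 to C6, C6 to O9, and O9 back to C7. C7 therefore holds four different substituents, namely the methyl group, the aryl ring, C1 and O9, and it is the one stereocentre of the reactant. O9 is the ring oxygen of the ester group, joined on one side to the carbonyl carbon C6 and on the other to C7.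

Two bonds break in this step, C1-C7 and O9-C6, and these two ring bonds share no atom. The remaining two ring bonds stay in place: C1-C6 rises to a double bond, and C7-O9 rises to a double bond. The ring thus opens into two separate molecules. No hydrogen moves, and the bonds within the methyl group and the aryl ring stand unchanged in the products. In the ketone `C[C:7](=[O:9])c1cccc(Cl)c1`, C7 now bears O9, the methyl group and the aryl ring, and the stereocentre is gone. In the ketene `[CH2:1]=[C:6]=O`, C6 bears its original oxygen and C1, and C1 keeps its two hydrogens.

Barriers from the reactant at its lowest located minimum, in electronic energy, in the gas phase, on geometries optimised at B3LYP-D3(BJ)/def2-SVP. 53.1 kcal/mol at M06-2X/def2-TZVP, 54.5 kcal/mol at ωB97M-V/def2-TZVP: this step's barrier moves by +1.4 kcal/mol between the two. Among the 164 steps of its class computed alike the median move is +0.7 kcal/mol; between +0.1 kcal/mol and +1.6 kcal/mol lie eight of ten: this step lies inside that span. Add the class's median to a barrier at M06-2X/def2-TZVP: in eight of ten or more of these steps the sum lay within 0.9 kcal/mol of the barrier at ωB97M-V/def2-TZVP; on a next step of the class allow for as much. For this step the sum is 53.8 kcal/mol and the barrier at ωB97M-V/def2-TZVP 54.5 kcal/mol: 0.7 kcal/mol apart, within the allowance; without the median added the miss is 1.4 kcal/mol; this step is itself among the 164 steps counted.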